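Here is today's case, and read it with me as drawn: `C[C:4]1=[C:1](c2ccc(C(F)(F)F)cc2)[CH2:3][S:5](=O)(=O)[CH2:6]1>>C[C:4]([C:1](c1ccc(C(F)(F)F)cc1)=[CH2:3])=[CH2:6].O=[S:5]=O`. Start with the five-membered ring of the reactant, which holds S5, C3, C1, C4 and C6. What sits on C1? A phenyl ring with a trifluoromethyl group at its para position. And on C4? A methyl group. These two carbons share the ring's double bond. Next to them you find C3 and C6, two methylene carbons, and each of them is bonded to S5, which also bears two oxygens. Notice that the ring is unsymmetrical: C3 stands beside the aryl-bearing C1, and C6 stands beside the methyl-bearing C4, so the two carbon-sulfur bonds are different bonds.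

Now compare the two sides of the arrow. What leaves? S5 with both its oxygens, as `O=[S:5]=O`. You can read off what that takes: C3-S5 breaks and C6-S5 breaks. No new link appears between carbons, so the ring simply opens. What remains of it is a chain of four carbons, C3, C1, C4 and C6, and in that chain C3-C1 rises to a double bond, C4-C6 rises to a double bond, and C1-C4 drops to a single bond. The result is the diene `[CH2:6]=[C:4](C)[C:1](=[CH2:3])c1ccc(C(F)(F)F)cc1`. Its two methylene ends are C3 and C6, its aryl group stays on C1, and its methyl group stays on C4. One ring goes in and two molecules come out. How high is the pass between them?

No structure was relaxed in a solvent: each number there rests on single points at the gas-phase geometries and is set against the gas phase; energies are electronic, at B3LYP-D3(BJ)/def2-SVP, the barrier counted from the minimum at the reactant end of the path; 0.5 kcal/mol or less counts as about the same. Taking S5 out of the ring means crossing, in the calculation, a barrier of 20.3 kcal/mol in the gas phase. The conductor-like model raises the barrier by 2.1 kcal/mol in acetonitrile and raises it by 1.3 kcal/mol in toluene. SMD raises the barrier by 2.5 kcal/mol in acetonitrile and raises it by 1.5 kcal/mol in toluene. Which of the two continuum models is used, the conductor-like one or SMD, moves the barrier by no more than 0.5 kcal/mol for either solvent. The charges are IAO charges. The labelled atoms, as drawn, are S5 and the ring carbons C1, C3, C4 and C6: at them C3-S5 and C6-S5 break, C3-C1 and C4-C6 rise to double bonds, and C1-C4 drops to a single bond. Signs aside, the labelled atoms bear 0.66 e less charge at the transition state than at the reactant end of the path. In every 100 steps computed alike whose labelled atoms bear over 0.10 e less charge, signs aside, at the transition state, acetonitrile in the conductor-like model lowers the barrier in 31, raises it in 31 and leaves it about the same in 38: this step belongs to the 31 with the higher barrier; in SMD acetonitrile raises this step's barrier. With the geometries unchanged, a better level, ωB97M-V/def2-TZVP, gives this step a gas-phase barrier of 35.0 kcal/mol.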